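`C/[N:6]=[N+:8](\C)[N-:7]C(=O)C(F)(F)F.Cl[C:2]#[CH:4]>>C[N:6]1[N:8](C)[N:7](C(=O)C(F)(F)F)[C:2](Cl)=[CH:4]1`

`C/[N:6]=[N+:8](\C)[N-:7]c1cccc(F)c1.Cl[C:2]#[CH:4]>>C[N:6]1[N:8](C)[N:7](c2cccc(F)c2)[C:2](Cl)=[CH:4]1`

As drawn, from left to right, either reaction is a 1,3-dipolar cycloaddition of an azimine to an alkyne.

One thing differs between the two drawings: the group on N7, trifluoroacetyl in the trifluoroacetyl member and 3-fluorophenyl in the 3-fluorophenyl member. In the trifluoroacetyl member, N7 is bonded to a carbonyl carbon, and that carbon carries a trifluoromethyl group. In the 3-fluorophenyl member, N7 is bonded to a carbon of a benzene ring, with fluorine meta to that carbon. Everything else is shared. The azimine is the chain N6, N8, N7: N6 carries a methyl group and is double-bonded to N8, N8 carries the second methyl group and a formal positive charge, and N7 has a formal negative charge. The partner is chloroacetylene: C2 bears chlorine, C4 bears hydrogen, and a triple bond joins the two carbons. In both members two bonds form, N6-C4 and N7-C2, and none breaks as drawn. N6-N8 drops to a single bond, and C4-C2 goes from triple to double. The changed group sits directly on N7, a reacting atom and one end of the new bond N7-C2. Each product is a neutral five-membered ring of N6, N8, N7, C2 and C4, with methyl groups on N6 and N8, chlorine on C2, hydrogen on C4 and the varied group on N7.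

For either member a barrier is the height above the separated molecules; no structure is optimised anew for either level: the geometries are those of B3LYP-D3(BJ)/def2-SVP; electronic energy and the gas phase apply to every barrier here; gaps of 1.0 kcal/mol or less are left uncalled.

At B3LYP-D3(BJ)/def2-SVP, the trifluoroacetyl member has a barrier of 8.3 kcal/mol and the 3-fluorophenyl member one of 11.7 kcal/mol: the trifluoroacetyl member has the lower barrier, by 3.4 kcal/mol.

The trifluoroacetyl member comes to a barrier of 13.4 kcal/mol at B3LYP-D3(BJ)/def2-TZVP, the 3-fluorophenyl member to one of 15.4 kcal/mol; the trifluoroacetyl member's is the lower by 2.0 kcal/mol.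

The change from B3LYP-D3(BJ)/def2-SVP to B3LYP-D3(BJ)/def2-TZVP moves the trifluoroacetyl member's barrier by +5.1 kcal/mol and the 3-fluorophenyl member's by +3.7 kcal/mol; taken as the 3-fluorophenyl member's barrier less the trifluoroacetyl member's, the gap is +3.4 kcal/mol at B3LYP-D3(BJ)/def2-SVP and +2.0 kcal/mol at B3LYP-D3(BJ)/def2-TZVP, a move of 1.4 kcal/mol.

Across 532 counted pairs of 359 reactions in this class, a barrier's move has a median size of 5.1 kcal/mol, a gap's move one of 0.6 kcal/mol, and eight of ten gaps move by no more than 1.4 kcal/mol; among the 355 pairs with a called gap at B3LYP-D3(BJ)/def2-SVP the order is the same at B3LYP-D3(BJ)/def2-TZVP for 311, the other way round for none and too close to call for 44; this pair is among those counted.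

As for a further pair of this class, the gap at B3LYP-D3(BJ)/def2-SVP stands for the gap at B3LYP-D3(BJ)/def2-TZVP, give or take 1.4 kcal/mol in eight cases of ten; the barriers themselves move at least twice as far: 5.1 kcal/mol in the median against 0.6 kcal/mol; none of these numbers says how accurate either level is.

With 1.4 kcal/mol, the move of this pair's gap lies within the allowance of 1.4 kcal/mol; and the order stands: the lower barrier is the trifluoroacetyl member's at B3LYP-D3(BJ)/def2-SVP and at B3LYP-D3(BJ)/def2-TZVP.

How often such an estimate holds was counted on some computed cases of the class; for further cases it may hold less often.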